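The forecaster had before it two drawn structures, the list of bonds that change, and the method and medium to be used; it had no energy, no geometry and no frequency. The reactant `C[CH:4]=[C:3]=[CH:8][O:7]O` carries its hydroperoxy group on C8, one terminus of an allene whose other terminus, C4, bears a methyl group. In the product `C[CH:4]([C:3]#[CH:8])[O:7]O` the same oxygen, O7, sits on C4. C4-O7 forms and C8-O7 breaks. The oxygen passes from one end of a chain of three carbons to the other, and with C3 between the termini the reacting atoms close a ring of four atoms at the transition state.

From this alone the forecaster reasoned that a shift through so small a ring should be costly. It argued that the oxygen would have to bridge two carbons lying apart in the reactant, and that the bond to be broken should draw some stabilisation from conjugation of the oxygen lone pair with the allene. Against this, the forecaster thought that the lone pairs and the second oxygen would open a pseudopericyclic-like route. The methyl group on C4 was expected to make that carbon more willing to accept the oxygen, so the barrier should stay short of extreme. On the thermodynamic side the forecaster judged that the driving force would be slight either way. A transition state near the middle of the path was therefore expected, with two stretched carbon-oxygen distances close to each other and the forming one expected to be somewhat the longer.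

The geometry comes first. In the optimised saddle point the new contact appears as C4-O7 measuring 2.14 Å at the transition state. The forecast of 2.05 Å for C4-O7 is 0.09 Å shorter than the calculated value and counts as a hit. The departing bond starts as C8-O7 measuring 1.37 Å at the reactant end of the path, and the same structure has C8-O7 measuring 2.06 Å at the transition state. For this distance, the forecast of 1.95 Å for C8-O7 is 0.11 Å shorter than the calculated value and counts as a hit.

The location of the saddle point along the path is read from bond orders; by bond order is meant the Wiberg bond order in the IAO basis, by charge the IAO charge. The analysis finds that C4-O7 has made 40% of its change in bond order at the transition state, and that C8-O7 has made 62% of its change in bond order. Averaged over the pair, the two forming and breaking bonds have made 51% of their change in bond order on average. The blind forecast that the transition state would be central holds: the transition state is central.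

The energy remains, and a convention is needed: barriers are counted from the minimum at the reactant end of the path; unless something else is named they are given in electronic energy, in the gas phase, at B3LYP-D3(BJ)/def2-SVP. The product side gives a reaction energy of 5.1 kcal/mol in electronic energy between the minima at the two ends of the path at B3LYP-D3(BJ)/def2-SVP in the gas phase. The climb to the four-membered saddle point is a barrier in electronic energy above the minimum at the reactant end of the path at B3LYP-D3(BJ)/def2-SVP in the gas phase that comes to 62.3 kcal/mol. On that quantity, the blind forecast of 38.0 kcal/mol for the barrier in electronic energy above the minimum at the reactant end of the path at B3LYP-D3(BJ)/def2-SVP in the gas phase lies 24.3 kcal/mol under the calculated value.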